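Here is the step, and you read it from the groups at its reacting atoms: `C[C:8]1=[CH:3]C[CH:9]=[CH:4]1.C[CH:2]=[O:1]>>C[C:8]1=[CH:4][C@H:9]2C[C@@H:3]1[O:1][C@@H:2]2C`. As drawn, from left to right, this step is a hetero-Diels-Alder reaction of a diene with a heterodienophile. What sits at those atoms? The diene `C[C:8]1=[CH:3]C[CH:9]=[CH:4]1` is a five-membered carbon ring with double bonds C8-C3 and C9-C4, and a methylene group links C3 to C9. C8 carries a methyl group; C3, C4 and C9 each carry one hydrogen. Follow the diene along its four carbons and you meet C3, C8, C4, C9, with the methyl group on an inner carbon, right next to the end C3. And the other molecule? The heterodienophile `C[CH:2]=[O:1]` is acetaldehyde: C2 carries a methyl group and a hydrogen, and O1, double-bonded to C2, carries nothing else.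

Which bonds must change? Two bonds form, each from an end of the diene. C9-C2 is the new carbon-carbon bond, and C3-O1 is the new carbon-oxygen bond. The oxygen bonds to C3, the end beside the methyl-bearing C8, and the aldehyde carbon bonds to C9, the end beside C4. What happens to the double bonds? C2-O1 drops to a single bond, C8-C3 and C9-C4 each drop to a single bond, and C4-C8 rises to a double bond. What do you have in the product `C[C:8]1=[CH:4][C@H:9]2C[C@@H:3]1[O:1][C@@H:2]2C`? A new six-membered ring made of C3, C8, C4, C9, C2 and O1, bridged across C3 and C9 by the methylene carbon. The methyl group of C8 now stands on a doubly bonded ring carbon, C2 is a ring carbon with its methyl group and hydrogen, and C3, C9 and C2 are stereocentres as drawn.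

The geometries come from B3LYP-D3(BJ)/def2-SVP; the barriers, electronic energies in the gas phase, count from the separated molecules. This step's numbers are for its exo transition state, which lies above the endo one. This step's barrier reads 19.3 kcal/mol at B3LYP-D3(BJ)/def2-SVP and 22.9 kcal/mol at B3LYP-D3(BJ)/def2-TZVP, a move by +3.6 kcal/mol. The 638 steps of its class computed alike show +3.9 kcal/mol in the median for that change, eight of ten between +3.0 kcal/mol and +4.9 kcal/mol: this step lies inside that span. What to allow for on a next step of this class computed alike: 1.0 kcal/mol around the barrier at B3LYP-D3(BJ)/def2-SVP with the class's median added, as in eight of ten or more of these steps. Held against this step: the sum, 23.2 kcal/mol, lies 0.3 kcal/mol from the barrier at B3LYP-D3(BJ)/def2-TZVP, 22.9 kcal/mol: inside the allowance.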